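You begin with the bonds to be broken and made, and you read them off the atom labels of this reaction: `CC(=O)N(C)[C:5]1=[C:9](C#N)[C@H:6]2O[C@@H:2]1[CH:7]=[CH:1]2>>CC(=O)N(C)[C:5]#[C:9]C#N.o1[cH:6][cH:1][cH:7][cH:2]1`. As drawn, from left to right, this step is a retro-Diels-Alder loss of an alkyne from a 7-oxanorbornadiene to a furan.

What does the left side look like? You see a six-membered carbon ring, C5, C9, C6, C1, C7 and C2, with an oxygen bridging C2 and C6. C5 carries a nitrogen that bears a methyl group and an acetyl group, C9 carries a cyano group, and C2 and C6 each carry one hydrogen.

Which bonds are gone on the right? C6-C9 and C2-C5 are broken. What is new there? No two atoms that stand apart in the reactant are joined in the products; the new bonding lies between neighbours. C5-C9, a double bond in the reactant, is a triple bond in the alkyne, which has the nitrogen on C5 and the cyano group on C9. The furan is a five-membered ring of the oxygen with C6, C1, C7 and C2. In it, C6-C1 rises to a double bond, C7-C2 rises to a double bond, and C1-C7 drops to a single bond.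

The comparison is of electronic energies in the gas phase; reaction energies are differences between the separate, relaxed molecules of the two sides; the geometries come from B3LYP-D3(BJ)/def2-SVP and stay the same at both levels. For this step the calculation gives a reaction energy of 6.6 kcal/mol at B3LYP/def2-SVP and of 16.1 kcal/mol at B3LYP-D3(BJ)/def2-SVP; the shift is +9.5 kcal/mol. For this class (242 counted steps), the median shift is +7.0 kcal/mol and eight of ten fall between +5.5 kcal/mol and +10.2 kcal/mol; among those counted, this step lies inside that span. As to a further step of the class, the reaction energy at B3LYP-D3(BJ)/def2-SVP is estimated as the one at B3LYP/def2-SVP plus 7.0 kcal/mol, usually to within 3.2 kcal/mol (how far the span above reaches from its median); such a margin covers the move from one level to the other and says nothing of the error left at the second. For this step the rule yields 6.6 kcal/mol plus 7.0 kcal/mol, that is 13.6 kcal/mol, against 16.1 kcal/mol at B3LYP-D3(BJ)/def2-SVP; 2.5 kcal/mol apart, inside the margin.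

How often such an estimate holds was counted on some computed cases of the class; for further cases it may hold less often.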